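As drawn, the two substrates share one carbon skeleton. The methyl member is `[CH2:4]=[C:8](C)[CH2:2][CH2:5][CH3:3]` and the acetyl member is `[CH2:4]=[C:8]([CH2:2][CH2:5][CH3:3])C(C)=O`. In each, C8 is joined by a double bond to the methylene carbon C4 and by a single bond to C2, and the chain runs on through C5 to C3, which bears H3. The labelled reaction of the methyl member is `C[C:8](=[CH2:4])[CH2:2][CH2:5][CH3:3]>>C[C:8]([CH3:4])=[CH2:2].[CH2:3]=[CH2:5]`. H3 leaves C3, where the C3-H3 bond breaks, and the C4-H3 bond forms, while the C5-C2 bond breaks and ethene departs. The reacting atoms form a ring of six atoms at the transition state. The group that varies sits on C8, an atom that neither gains nor gives up a bonding partner but stands next to both C4 and C2.

The forecaster reasoned that an acetyl group on C8 should pull electron density toward its carbonyl and make the double bond to C4 a better acceptor for the migrating hydrogen. It reasoned further that the carbonyl would stay conjugated with the reorganising three-carbon unit and would stabilise whatever character develops at C8. The forecaster thought that the same conjugation would also stabilise the starting enone, and it expected this to offset part of the gain. On balance the forecaster expected the acetyl member to have the lower barrier, by a margin that should be clear.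

For all energies that follow, barriers are counted from the minimum at the reactant end of the path; unless something else is named they are given in electronic energy, in the gas phase, at ωB97M-V/def2-TZVP//B3LYP-D3(BJ)/def2-SVP. On the order of the two members, the blind forecast that the acetyl member would have the lower barrier holds: the barrier in electronic energy above the minimum at the reactant end of the path at ωB97M-V/def2-TZVP//B3LYP-D3(BJ)/def2-SVP in the gas phase for the methyl member, 61.1 kcal/mol, is higher than that for the acetyl member, 59.4 kcal/mol. In the calculation, the barrier in electronic energy above the minimum at the reactant end of the path at ωB97M-V/def2-TZVP//B3LYP-D3(BJ)/def2-SVP in the gas phase of the acetyl member lies 1.7 kcal/mol below that of the methyl member. The blind forecast of 2.5 kcal/mol for the gap by which the acetyl member would lie below the other, both barriers taken in electronic energy above the minimum at the reactant end of the path at ωB97M-V/def2-TZVP//B3LYP-D3(BJ)/def2-SVP in the gas phase, came out 0.8 kcal/mol too large, which counts as a hit.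

The transition states can then be examined bond by bond; the charges are IAO charges and the bond orders are of Wiberg's kind, in the IAO basis, at B3LYP-D3(BJ)/def2-SVP. The substituent adjoins C4, the atom that receives the hydrogen. For the new bond, the share of its change in bond order that C4-H3 has made at the transition state of the acetyl member, 64%, is larger than that at the transition state of the methyl member, 56%. For the bond that H3 leaves, the share of its change in bond order that C3-H3 has made at the transition state of the methyl member, 59%, is smaller than the share of its change in bond order that H3-C3 has made at the transition state of the acetyl member, 66%. For the carbon-carbon cleavage on the other side of C8, the share of its change in bond order that C5-C2 has made at the transition state of the methyl member, 52%, and the share of its change in bond order that C2-C5 has made at the transition state of the acetyl member, 49%, are about the same. Within the methyl member, C3-H3 and C4-H3 are about equally far along at the transition state of the methyl member. Within the other, at the transition state of the acetyl member, C4-H3 is further along than C2-C5, and at the transition state of the acetyl member, C2-C5 is less advanced than H3-C3. As to position along the path, the transition state is central in both members. At the product end, the reaction energy in electronic energy between the minima at the two ends of the path at ωB97M-V/def2-TZVP//B3LYP-D3(BJ)/def2-SVP in the gas phase for the methyl member, 24.4 kcal/mol, and that for the acetyl member, 25.3 kcal/mol, are about the same.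

The atomic charges complete the comparison. At the hydrogen in flight, the charge on H3 at the transition state of the methyl member, 0.14 e, and that at the transition state of the acetyl member, 0.14 e, are about the same, and at its acceptor, the charge on C4 at the transition state of the methyl member, -0.35 e, and that at the transition state of the acetyl member, -0.35 e, are about the same. At the carbon that gives up the hydrogen, the charge on C3 at the transition state of the methyl member, -0.37 e, is more negative than that at the transition state of the acetyl member, -0.33 e. On the departing fragment's other carbon, the charge on C5 at the transition state of the methyl member, -0.25 e, and that at the transition state of the acetyl member, -0.26 e, are about the same. Next to the substituted carbon, the charge on C2 at the transition state of the acetyl member, -0.23 e, is more positive than that at the transition state of the methyl member, -0.28 e. Which charge goes along with the barrier in this pair?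

In this pair the lower barrier in electronic energy above the minimum at the reactant end of the path at ωB97M-V/def2-TZVP//B3LYP-D3(BJ)/def2-SVP in the gas phase goes with the less negative charge on C2 at the transition state.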